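Which bonds form and which break? `C[C:5](C)([N:12]=O)[CH:6](N)[CH3:9]>>C[C:5](C)=[CH:6]N.O=[N:12][CH3:9]` The labels have to be read one by one. C9-N12 forms, C6-C9 breaks and C5-N12 breaks. That is one new bond and two lost ones. C5-C6 rises to a double bond.

What is the molecule that does this? The reactant `C[C:5](C)([N:12]=O)[CH:6](N)[CH3:9]` has single bonds between all its carbons. C5 carries two methyl groups, the nitroso group through N12, and C6. C6 carries one hydrogen, an amino group and the methyl carbon C9. The nitroso nitrogen and the migrating methyl group stand on neighbouring carbons. In the step the methyl carbon C9 leaves C6 and ends on N12, and N12 lets go of C5.

What is there at the end that was not there at the start? Two molecules are drawn. One is `C[C:5](C)=[CH:6]N`, in which the amino group stands on a carbon-carbon double bond whose other end keeps both methyl groups. The other is `O=[N:12][CH3:9]`, the nitroso group with a methyl group on its nitrogen. The oxygen is doubly bonded to N12 on both sides of the arrow. The reacting atoms C5, C6, C9 and N12 form a ring of four at the saddle point.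

And which bonds change in the other case? `[H]/N=[C:7](\N)[C:11](=C)/[C:10](N)=[N:8]/N>>[H]/N=[C:7](\N)[N:8](N)[C:10](N)=[C:11]=C` C7-N8 forms and C7-C11 breaks: one new bond, one lost one. C10-C11 rises to a double bond, and C10-N8 drops to a single bond.

The reactant `[H]/N=[C:7](\N)[C:11](=C)/[C:10](N)=[N:8]/N` is built of carbon, nitrogen and hydrogen alone. C11 is its centre: it holds a terminal methylene group by a double bond and has single bonds to C7 and to C10. C7 is an amidine carbon, with an imino nitrogen doubly bonded and an amino group singly bonded. C10 bears an amino group and is doubly bonded to N8, and N8 bears a further amino group. In the step C7, with both its nitrogens, moves from C11 to N8. The product `[H]/N=[C:7](\N)[N:8](N)[C:10](N)=[C:11]=C` is one molecule. In it N8 has three single bonds, to C7, to C10 and to its amino group. C11 now has two double bonds in a row, one to C10 and one to the methylene group, which is an allene unit. The reacting atoms C7, N8, C10 and C11 form a ring of four at the saddle point.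

Where are the two alike, read off the drawings? In each a carbon group passes from a carbon to a nitrogen, in each a carbon-carbon double bond appears that was not there at the start, and in each four reacting atoms close the ring. Where are they not alike? The migrating group is a methyl group in one and an amidine carbon in the other. One reactant holds an oxygen and a single double bond; the other holds no oxygen and three double bonds. One loses two bonds, the other one, and there is a good deal else that differs. With the molecules on each side of the arrow and the reacting atoms gone through, the first reaction turns one molecule into two, the second reaction one into one; in neither is a hydrogen among the atoms whose bonds form or break.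

Next come the barriers. Each barrier is counted from the minimum at the reactant end of the path; all stand at ωB97M-V/def2-TZVP on geometries from B3LYP-D3(BJ)/def2-SVP in the gas phase. A frequency calculation at B3LYP-D3(BJ)/def2-SVP gives the zero-point and thermal terms; the temperature is 298.15 K. The barrier of the first reaction, kind by kind, in kcal/mol: 64.7 (electronic energy), 62.2 (with zero-point energy), 62.1 (enthalpy), 62.9 (free energy, harmonic, 1 atm), 62.6 (free energy, low modes after Grimme, 1 M). The barrier of the second reaction, kind by kind, in kcal/mol: 63.6 (electronic energy), 61.4 (with zero-point energy), 61.4 (enthalpy), 62.0 (free energy, harmonic, 1 atm), 61.6 (free energy, low modes after Grimme, 1 M).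

Moving the standard state from 1 atm to 1 M leaves both free-energy barriers as they are: in each reaction one species goes in and one saddle point comes out. Apart from the standard state, the last step moves the first reaction's barrier by about -0.4 and the second's by about -0.5 kcal/mol: the low modes' treatment after Grimme.

For the fragmentation that hands a methyl group to the nitroso nitrogen, the first reaction's zero-point step, -2.5 kcal/mol, lies between the first and the last tenth of the 518 reactions in which one molecule ends as more, with no hydrogen among the atoms whose bonds form or break, whose changing bonds close a ring of four: median -2.6, first and last tenth -3.6 and -1.6 kcal/mol. For the shift of the amidine carbon from carbon to nitrogen, -2.2 kcal/mol is the second reaction's zero-point step; the 2,376 reactions in which one molecule stays one, with no hydrogen among the atoms whose bonds form or break, whose changing bonds close a ring of four, have a median of -1.7, with the first tenth at -3.2 and the last at -0.7 kcal/mol: it lies between the two tenths. With the methyl transfer set beside the amidine shift, zero-point energy shifts the first reaction's barrier by -2.5 and the second's by -2.2 kcal/mol: the two steps are about the same. In the first reaction the bond C9-N12 forms, and the zero-point energy is told next: above 2,500 cm-1 the first reaction has twelve modes in the reactant and twelve at the saddle point, the second nine and nine; in both the first count equals the number of bonds to hydrogen atoms. In the second reaction the bond C7-N8 forms, and the zero-point energy is told next: the modes above 2,500 cm-1 move the first reaction's barrier by +0.2 and the second's by -0.3 kcal/mol, about the same; all other modes together move them by -2.7 and -1.9 kcal/mol. As for a fragmentation set against a rearrangement, in 62 of 100 pairs of this kind the zero-point step is the lower for the reaction whose molecule ends as more; in this pair the two steps are about the same. Between the methyl transfer and the amidine shift, the first reaction's barrier less the second's is +1.1 kcal/mol in electronic energy and +1.0 kcal/mol in free energy (low modes after Grimme, 1 M): the gap moves by no more than 1.0 kcal/mol.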